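The bonds to make and break can be read from `CC(=O)/[C:7](=[CH:4]/[CH-:9][N+:3](C)=[CH2:2])[CH3:10]>>CC(=O)[C:7](/[CH:4]=[CH:9]\[N:3](C)[CH3:2])=[CH2:10]`: H10-C2 forms and H10-C10 breaks. As drawn, from left to right, this step is a [1,6] shift of hydrogen from a methyl group, cis to the dipole on the far carbon of the vinyl group, to the methylene end of a vinyl azomethine ylide, giving an N-methyl-1-aminodiene.

Which other bonds have to change to reach the drawn product? H10 starts on C10, the methyl carbon on C7, and ends on C2, the methylene carbon on N3. As drawn, C10-C7 rises to a double bond, C7-C4 drops to a single bond, C4-C9 rises to a double bond, and N3-C2 drops to a single bond. The reactant carries a formal plus charge on N3 and a formal minus charge on C9, and the product carries no formal charge. The acetyl group stays on C7 on both sides of the arrow.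

Where do the energies of this step come from? The saddle point and the minima on both sides were optimised at B3LYP-D3(BJ)/def2-SVP in gas phase, and each further level in this text is a single point on those structures. Two questions are open. How high is the barrier to carrying H10 across from C10 to C2, and what is the reaction energy? And how far do these numbers differ from level to level?

For the numbers, what follows is electronic energy at B3LYP-D3(BJ)/def2-SVP in the gas phase, with each barrier counted from the minimum at the reactant end of the path, wherever nothing else is named. The optimised structures give the step a barrier of 4.8 kcal/mol in electronic energy above the minimum at the reactant end of the path at B3LYP-D3(BJ)/def2-SVP in the gas phase. Between the same structures the calculation finds a reaction energy of -15.4 kcal/mol in electronic energy between the minima at the two ends of the path at B3LYP-D3(BJ)/def2-SVP in the gas phase.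

What does a second level make of these structures? A single point on them yields a barrier of 5.3 kcal/mol in electronic energy above the minimum at the reactant end of the path at M06-2X/6-31G(d)//B3LYP-D3(BJ)/def2-SVP in the gas phase. For the whole step, the same single points come to a reaction energy of -19.7 kcal/mol in electronic energy between the minima at the two ends of the path at M06-2X/6-31G(d)//B3LYP-D3(BJ)/def2-SVP in the gas phase. As for the shift, in electronic energy in the gas phase, the change from B3LYP-D3(BJ)/def2-SVP to M06-2X/6-31G(d)//B3LYP-D3(BJ)/def2-SVP moves the barrier, counted from the minimum at the reactant end of the path, by 0.5 kcal/mol: the two values count as about the same.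

And a third level on the same structures? Its single points give a barrier of 3.1 kcal/mol in electronic energy above the minimum at the reactant end of the path at PBE0-D3(BJ)/def2-SVP//B3LYP-D3(BJ)/def2-SVP in the gas phase. The step as a whole then stands at a reaction energy of -15.5 kcal/mol in electronic energy between the minima at the two ends of the path at PBE0-D3(BJ)/def2-SVP//B3LYP-D3(BJ)/def2-SVP in the gas phase. As for this shift, in electronic energy in the gas phase, the change from B3LYP-D3(BJ)/def2-SVP to PBE0-D3(BJ)/def2-SVP//B3LYP-D3(BJ)/def2-SVP lowers the barrier, counted from the minimum at the reactant end of the path, by 1.7 kcal/mol.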